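A: On seeing `C[N+:4](C)([CH2:7][CH3:1])[CH-:8][c:5]1ccc(Br)cc1>>[CH2:1]=[CH2:7].C[N:4](C)[CH2:8][c:5]1ccc(Br)cc1`, the forecaster thought of a base.

B: Before the base, what kind of step is this?

A: The step drawn here, read from left to right, is an alpha',beta elimination of a free ammonium ylide over five centres, the ylide carbon taking the beta hydrogen, giving an alkene and a tertiary amine.

B: Read the drawing for me, atom by atom.

A: C8 bears the formal negative charge and the bromophenyl ring. N4 bears the formal positive charge and two methyl groups. C7 sits on N4, C1 sits on C7, and H1 sits on C1. The H1-C8 bond forms, while the H1-C1 and C7-N4 bonds break.

B: Where did the forecaster go from the base?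

A: The forecaster reasoned that C8 would remove H1 from C1 in one cyclic motion. It pictured C7-N4 loosening in that same motion.

B: Did the ring on C8 enter its thinking?

A: It argued that the bromophenyl ring would soften the carbanion, so the proton would have to travel further before the transition state. The forecaster expected H1 to stand roughly midway between C1 and C8.

B: And the nitrogen end?

A: The forecaster judged the ammonium a good leaving group, and it expected C7-N4 to lengthen readily. That bond should be stretched well past normal without being severed.

B: What did it think about the energy?

A: It reasoned that ethylene and the neutral amine would be much more stable than the ylide. The forecaster concluded that a strongly downhill step should keep the barrier in check, and it guessed a figure.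

B: And the character of the transition state?

A: It reasoned that cleavage and transfer would have come to comparable stages, and it concluded that the transition state would be central.

B: Now the calculation. What is there to look at?

A: The optimisation locates a transition state with a single imaginary frequency of 362i cm-1.

B: How does H1-C1 stretch on the way there?

A: The computed path has H1-C1 measuring 1.10 Å at the reactant end of the path, then H1-C1 measuring 1.22 Å at the transition state. The forecast of 1.35 Å for H1-C1 came out 0.13 Å too long.

B: Next, C7-N4.

A: Here the optimised structures give C7-N4 measuring 1.54 Å at the reactant end of the path, then C7-N4 measuring 2.24 Å at the transition state. The forecast of 2.05 Å for C7-N4 came out 0.19 Å too short.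

B: What about H1-C8, the bond that forms?

A: The path passes through H1-C8 measuring 1.68 Å and ends with H1-C8 measuring 1.10 Å at the product end of the path.

B: How far has each bond come?

A: The charges are IAO charges and the bond orders are of Wiberg's kind, in the IAO basis, at B3LYP-D3(BJ)/def2-SVP. The transition state carries H1-C8 with a bond order of 0.25 at the transition state, H1-C1 with a bond order of 0.68 and C7-N4 with a bond order of 0.32. H1-C8 has covered 26% of the way to its product bond order; H1-C1 has covered 29% of the way to its product bond order; C7-N4 has covered 65% of the way to its product bond order. Against the forecaster's guess of comparable stages, the C7-N4 cleavage runs ahead of the proton transfer.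

B: And on average?

A: The three forming and breaking bonds have made 40% of their change in bond order on average, with a synchronicity of 0.68 at the transition state.

B: Where does that place the transition state?

A: The blind forecast that the transition state would be central holds: the transition state is central.

B: What do the charges on the two atoms of the breaking C7-N4 bond do?

A: The calculation places N4 with a charge of 0.09 e at the reactant end of the path, then N4 with a charge of -0.06 e at the transition state. Beside it stands C7 with a charge of -0.14 e at the reactant end of the path, then C7 with a charge of -0.28 e at the transition state.

B: Now the energy. How high is the climb?

A: What follows is electronic energy at ωB97M-V/def2-TZVP on geometries from B3LYP-D3(BJ)/def2-SVP in the gas phase wherever nothing else is named, with each barrier counted from the minimum at the reactant end of the path. Across the whole step stands a reaction energy in electronic energy between the minima at the two ends of the path at ωB97M-V/def2-TZVP//B3LYP-D3(BJ)/def2-SVP in the gas phase that comes to -31.4 kcal/mol.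

B: And the barrier itself?

A: Keeping the structures of the saddle point and of the minima on both sides as B3LYP-D3(BJ)/def2-SVP gave them, the barrier in electronic energy above the minimum at the reactant end of the path in the gas phase is 9.2 kcal/mol at B3LYP-D3(BJ)/def2-SVP, 9.8 kcal/mol at B3LYP-D3(BJ)/6-31G(d), 11.9 kcal/mol at PBE0-D3(BJ)/def2-SVP, 13.0 kcal/mol at PBE0-D3(BJ)/def2-TZVP and 19.0 kcal/mol at ωB97M-V/def2-TZVP. The blind forecast of 24.0 kcal/mol for the barrier in electronic energy above the minimum at the reactant end of the path at ωB97M-V/def2-TZVP//B3LYP-D3(BJ)/def2-SVP in the gas phase came out 5.0 kcal/mol too high.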